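`[CH:8]#[N+:7][CH2-:1].CC(=O)[C:5](C)=[CH2:4]`

Of the four carbons that react, one alone carries anything beyond hydrogen: C5 bears a methyl group and an acetyl group, and its double-bond partner C4 is a methylene end with two hydrogens. The acetyl group is attached to C5 through its carbonyl carbon, so the carbon-carbon double bond and the carbon-oxygen double bond of this ketone, `CC(=O)[C:5](C)=[CH2:4]`, are separated by one single bond. The other molecule, `C#[N+][CH2-]`, is a chain of three heavy atoms, drawn with labels as `[CH:8]#[N+:7][CH2-:1]`. Its central atom N7 carries the formal positive charge, with a triple bond to C8 and a single bond to C1. C8 bears one hydrogen, and C1 bears two hydrogens and the formal negative charge.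

The whole change is drawn as `[CH:8]#[N+:7][CH2-:1].CC(=O)[C:5](C)=[CH2:4]>>CC(=O)[C@:5]1(C)[CH:8]=[N:7][CH2:1][CH2:4]1`. Two bonds form: C8-C5 joins the hydrogen-bearing end of the chain to the substituted alkene carbon, and C1-C4 joins the methylene end of the chain to the methylene end of the alkene. In the same step, C5-C4 drops to a single bond. In the calculation, the transition state has the carbonyl group of the acetyl s-trans to the reacting C5-C4 double bond.

The product, `CC(=O)[C@:5]1(C)[CH:8]=[N:7][CH2:1][CH2:4]1`, is a five-membered ring that holds one nitrogen and one carbon-nitrogen double bond. Going round this ring, the atoms run C5, C8, N7, C1, C4 and back to C5. C8 keeps its hydrogen and is doubly bonded to N7, while C1 and C4 are the two neighbouring methylene groups of the ring. The methyl group and the acetyl group both stay on C5, outside the ring, with the carbonyl group of the acetyl unchanged as drawn. C5 now has four different groups around it: the methyl group, the acetyl group, C8 and C4.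

For this reaction's class there is a card, counted over 36 reactions that we computed ourselves; as drawn, each is a 1,3-dipolar cycloaddition of a nitrile ylide to an alkene, and each has a path that joins its two ends; all of them are computed here along the path that bonds the substituted carbon of the alkene to the nitrile carbon of the dipole, and pair a nitrile ylide with a 1,1-disubstituted alkene or a monosubstituted alkene. A barrier counts from the separated molecules; all energies are electronic, at ωB97M-V/def2-TZVP//B3LYP-D3(BJ)/def2-SVP in the gas phase. Eight of ten barriers of the card lie between 0.2 kcal/mol and 10.2 kcal/mol; the median is 4.7 kcal/mol. How far such an estimate carries, the members show: left out in turn and given the median of the others, they are missed by 3.7 kcal/mol on the mean; for 22% of them the estimate lies within two kcal/mol. For this reaction the estimate, the median of the other members, is 4.9 kcal/mol. Computed for this reaction itself, the barrier is 4.0 kcal/mol. Against the card's middle eight tenths this barrier lies inside the span. At 0.9 kcal/mol too high, the estimate's miss is smaller than the card's mean error of 3.7 kcal/mol. At the saddle point, for C8-C5 eight of ten of the card's reactions have 2.39 Å to 2.56 Å, the card estimates 2.48 Å, and the calculation gives 2.50 Å; for C1-C4 eight of ten of the card's reactions have 2.36 Å to 2.51 Å, the card estimates 2.44 Å, and the calculation gives 2.39 Å. Judged by how far the bond changes have come, the transition state is early.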